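In the reactant `C/[CH:1]=[CH:8]/C(=[OH+])/[CH:7]=[CH:3]/Cl`, a methyl group sits on C1 and a chlorine atom on C3. C8 and C7 lie next to the central carbon, and that carbon carries an oxygen with one hydrogen and a formal positive charge. The product as drawn is `C[C@@H:1]1[CH+:8]C(O)=[CH:7][C@H:3]1Cl`.

What changes between these two drawings? C1-C3 forms. C1-C8 drops to a single bond, and C7-C3 drops to a single bond. The product holds a ring of five carbon atoms. The central carbon of the reactant now bears a neutral hydroxyl group, a double bond joins it to C7, and the formal positive charge stands on C8. The methyl group and the chlorine atom end up on neighbouring ring atoms, C1 and C3, and both of these are drawn as stereocentres.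

As drawn, from left to right, this step is a Nazarov cyclisation.

How high is the barrier on the way to this ring? A barrier is a single figure once its terms are named. Barriers are counted from the reactant at its lowest located minimum; unless something else is named they are given in electronic energy, in the gas phase, at ωB97M-V/def2-TZVP//B3LYP-D3(BJ)/def2-SVP. For the closure of C1-C3, the calculation finds a barrier of 24.0 kcal/mol in electronic energy above the reactant at its lowest located minimum at ωB97M-V/def2-TZVP//B3LYP-D3(BJ)/def2-SVP in the gas phase.

Is that the one figure this saddle point can carry? Keeping the structures of the saddle point and of the minima on both sides as B3LYP-D3(BJ)/def2-SVP gave them, the barrier in electronic energy above the reactant at its lowest located minimum in the gas phase is 26.9 kcal/mol at B3LYP-D3(BJ)/def2-SVP, 23.9 kcal/mol at M06-2X/6-311+G(d,p), 23.4 kcal/mol at PBE0-D3(BJ)/def2-SVP, 23.1 kcal/mol at PBE0-D3(BJ)/def2-TZVP and 24.0 kcal/mol at ωB97M-V/def2-TZVP.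

How far do three of these figures sit from the one belonging to the level that made the structures? For the first of the three, set against B3LYP-D3(BJ)/def2-SVP, M06-2X/6-311+G(d,p)//B3LYP-D3(BJ)/def2-SVP lowers the barrier, counted from the reactant at its lowest located minimum, by 3.0 kcal/mol, both in electronic energy in the gas phase. For the second, set against B3LYP-D3(BJ)/def2-SVP, PBE0-D3(BJ)/def2-SVP//B3LYP-D3(BJ)/def2-SVP lowers the barrier, counted from the reactant at its lowest located minimum, by 3.5 kcal/mol, both in electronic energy in the gas phase. For the third, set against B3LYP-D3(BJ)/def2-SVP, PBE0-D3(BJ)/def2-TZVP//B3LYP-D3(BJ)/def2-SVP lowers the barrier, counted from the reactant at its lowest located minimum, by 3.8 kcal/mol, both in electronic energy in the gas phase.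

Where does the step lead, once the ring has closed?

The step has a reaction energy in electronic energy between the minima at the two ends of the path at B3LYP-D3(BJ)/def2-SVP in the gas phase that comes to 13.8 kcal/mol.

The ring closure has a reaction energy in electronic energy between the minima at the two ends of the path at ωB97M-V/def2-TZVP//B3LYP-D3(BJ)/def2-SVP in the gas phase that comes to 10.3 kcal/mol.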